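The ester group of `COC(=O)[C:7]([CH2:9][CH2:3][CH:6]=[CH2:1])=[CH2:5]` sits on C7, one of the six reacting atoms, and each of the other five carries hydrogen alone besides its neighbours in the chain. C7 has a double bond to the methylene end C5 and a single bond to C9. C9 is joined to C3, C3 is joined to C6, and C6 has a double bond to the methylene end C1. The six atoms thus fall into two three-carbon units, C1, C6, C3 on one side and C5, C7, C9 on the other, with C6 and C7 at their middles. The ester group therefore stands on a middle carbon, and neither of the two bonds that form or break touches C7 directly.

The step drawn in `COC(=O)[C:7]([CH2:9][CH2:3][CH:6]=[CH2:1])=[CH2:5]>>COC(=O)[C:7](=[CH2:9])[CH2:5][CH2:1][CH:6]=[CH2:3]` joins the two methylene ends: C1-C5 forms and C3-C9 breaks. In the same step C6-C3 rises to a double bond, C9-C7 rises to a double bond, C1-C6 drops to a single bond and C7-C5 drops to a single bond. Written without labels, the product `C=CCCC(=C)C(=O)OC` is the same molecule as the reactant `C=CCCC(=C)C(=O)OC`: the ester group stays on C7, whose double bond now runs to C9.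

Both paths make and break these same bonds, and they go by the names boat and chair. At each saddle point the reacting atoms form a ring of six atoms. On the boat path these lie roughly as in the boat form of cyclohexane, on the chair path roughly as in its chair form. The open questions are how high each saddle point lies and how the two bonds share the change at each.

The forecaster reasoned that C7 would carry little charge or radical character as a middle carbon. It reasoned that the ester group would perturb both shapes in a similar way. It argued that the decision would come from the shape of the six-atom array itself. The forecaster pictured C6 and C7 brought close together in the boat, with methylene hydrogens eclipsed. It thought that these effects would raise the boat saddle point. The forecaster expected that the chair path would have the lower barrier. It expected a gap of the size typical of an unconstrained array, and it judged that the ester group would change that gap only slightly.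

What follows is electronic energy at ωB97M-V/def2-TZVP on geometries from B3LYP-D3(BJ)/def2-SVP in the gas phase wherever nothing else is named, with each barrier counted from the reactant at its lowest located minimum. The blind forecast that the chair path would have the lower barrier holds: the barrier in electronic energy above the reactant at its lowest located minimum at ωB97M-V/def2-TZVP//B3LYP-D3(BJ)/def2-SVP in the gas phase on the chair path, 32.6 kcal/mol, is lower than that on the boat path, 44.4 kcal/mol. As for the size of the separation, the blind forecast of 6.5 kcal/mol for the gap by which the chair path would lie below the other, both barriers taken in electronic energy above the reactant at its lowest located minimum at ωB97M-V/def2-TZVP//B3LYP-D3(BJ)/def2-SVP in the gas phase, came out 5.3 kcal/mol too small.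

Next come the two saddle points themselves. By bond order is meant the Wiberg bond order in the IAO basis, at B3LYP-D3(BJ)/def2-SVP. Three things can be compared between the paths: the two ends of the step, the mean progress of the two bonds, and each bond on its own. For the ends of the step, the reaction energy in electronic energy between the separate, relaxed molecules of the two sides at ωB97M-V/def2-TZVP//B3LYP-D3(BJ)/def2-SVP in the gas phase on the chair path, 0.0 kcal/mol, and that on the boat path, 0.0 kcal/mol, are about the same. Along the path, the transition state is central in both paths, and the mean share of their change in bond order that the two forming and breaking bonds have made at the chair transition state, 50%, and that at the boat transition state, 50%, are about the same.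

The individual bonds come next. On the boat path, C1-C5 has made 45% of its change in bond order at the boat transition state, and C3-C9 has made 56% of its change in bond order. On the chair path, C1-C5 has made 67% of its change in bond order at the chair transition state, and C3-C9 has made 34% of its change in bond order. At that saddle point, C1-C5 is further along than C3-C9 at the chair transition state. As a single number for the two bonds, the synchronicity at the boat transition state, 0.89, is larger than that at the chair transition state, 0.67.

With both barriers stated, the chair path is favoured over the boat path, of the paths computed. The barrier in electronic energy above the reactant at its lowest located minimum at ωB97M-V/def2-TZVP//B3LYP-D3(BJ)/def2-SVP in the gas phase of the boat path lies 11.8 kcal/mol above that of the chair path. A second comparison comes from the energies of the geometry optimisations: the barrier in electronic energy above the reactant at its lowest located minimum at B3LYP-D3(BJ)/def2-SVP in the gas phase on the boat path, 38.3 kcal/mol, is higher than that on the chair path, 27.6 kcal/mol.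

Does the share of change in bond order that C1-C5 has made at the transition state go along with the barrier?

In this pair the lower barrier in electronic energy above the reactant at its lowest located minimum at ωB97M-V/def2-TZVP//B3LYP-D3(BJ)/def2-SVP in the gas phase goes with the larger share of its change in bond order that C1-C5 has made at the transition state.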